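Start with me at the reactant end of the path, where you have two separate molecules and no bond has started to change. The whole step as drawn is `CC/[CH:9]=[N+:3](/C)[O-:6].CC[C:8](C)=[CH2:4]>>CC[C@H:9]1[N:3](C)[O:6][CH2:4][C@@:8]1(C)CC`. The step drawn here, read from left to right, is a 1,3-dipolar cycloaddition of a nitrone to an alkene.

Now read the left side atom by atom. In the nitrone, C9 carries an ethyl group and one hydrogen, and it is joined by a double bond to N3. N3 bears a methyl group and the formal positive charge, and it is bonded to O6, which holds the formal negative charge. In the alkene, C4 is a methylene end, joined by a double bond to C8, and C8 carries a methyl group and an ethyl group. Now read the right side. You see a ring of five atoms: C9, N3, O6, C4 and C8. Two bonds form to close it, C9-C8 and O6-C4. C9-N3 drops to a single bond, and C8-C4 drops to a single bond. Both formal charges are gone from the drawing, so N3 and O6 are neutral on the right.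

You need two conventions for the walk along the path. Here the level is B3LYP-D3(BJ)/def2-SVP in the gas phase, energies are told in electronic energy and a barrier is measured from the complex of the two partners, save where something else is named. The bond orders are of Wiberg's kind, in the IAO basis.

How far apart stand C9 and C8, and O6 and C4, at the opening of the stretch in which the bonds change? Once 2% of the stretch of the path in which the bonds change lies behind, the electronic energy at B3LYP-D3(BJ)/def2-SVP in the gas phase has come to 8.7 kcal/mol above the complex of the two partners; C9-C8 measures 2.73 Å (bond order 0.05), O6-C4 measures 2.54 Å (0.06).

This path passes through the endo transition state, with the methyl group on C8 as the reference. Where does the transition state lie? 51% of the stretch of the path in which the bonds change lies before the transition state. How far have the two forming bonds come there, by bond order? The two forming bonds have made 41% of their change in bond order at the transition state, on average: by that measure (under 40% early, over 60% late) it is central; where it lies on the way, in per cent of the stretch, is another measure. How high does it stand? The calculation finds a 21.0 kcal/mol barrier at B3LYP-D3(BJ)/def2-SVP in the gas phase, in electronic energy, above the complex of the two partners. Beside it stands a 25.3 kcal/mol barrier at ωB97M-V/def2-TZVP//B3LYP-D3(BJ)/def2-SVP in the gas phase, in electronic energy, above the complex of the two partners. Along the path the bonds change in one stage.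

What do you see at C9-C8 and O6-C4 at the close of that stretch? Once 96% of the stretch of the path in which the bonds change lies behind, the electronic energy at B3LYP-D3(BJ)/def2-SVP in the gas phase has come to 5.5 kcal/mol below the complex of the two partners; C9-C8 measures 1.71 Å (bond order 0.89), O6-C4 measures 1.57 Å (0.88). The point at 96% of that stretch is not the path's end: its energy stands 11.5 kcal/mol above the minimum at the product end of the path. For the step as drawn, you have a reaction energy of -17.0 kcal/mol at B3LYP-D3(BJ)/def2-SVP in the gas phase, in electronic energy, between the minima at the two ends of the path.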